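`Br[C:4]#[N+:8][O-:7].COC(=O)[C:2]#[C:5]C(C)(C)C`

The question is which bonds change between the labelled atoms of this reaction, and what stands at each reacting atom. As drawn, a bromine sits on C4 of the nitrile oxide, a methyl ester group sits on C2 of the alkyne, and a tert-butyl group sits on C5, the alkyne's other carbon: `Br[C:4]#[N+:8][O-:7].COC(=O)[C:2]#[C:5]C(C)(C)C>>COC(=O)[c:2]1[c:4](Br)[n:8][o:7][c:5]1C(C)(C)C`. As drawn, from left to right, this step is a 1,3-dipolar cycloaddition of a nitrile oxide to an alkyne. The nitrile oxide is a chain of three atoms, C4, N8 and O7, with a triple bond between C4 and N8, a formal positive charge on N8 and a formal negative charge on O7. The alkyne holds its triple bond between C2 and C5, and neither of these carbons bears a hydrogen. C4-C2 forms at the carbon end of the chain, and O7-C5 forms at the oxygen end. In the product, a ring of five atoms runs C2, C4, N8, O7, C5, with no formal charge left. C4-N8 and C2-C5, triple bonds in the reactants, are ring bonds in the product, and the ring is an isoxazole. No structure was relaxed in a solvent model: each such model acts on the gas-phase geometries as they are; a barrier is counted from the separated molecules; barriers are told in electronic energy, at B3LYP-D3(BJ)/def2-SVP. This step's barrier stands at 4.9 kcal/mol in the gas phase and at 6.4 kcal/mol in a conductor-like polarizable continuum model of toluene: a change of +1.5 kcal/mol. With 285 steps of this class counted, the barrier shifts by a median of +1.1 kcal/mol, in eight of ten steps by +0.6 kcal/mol to +1.6 kcal/mol; this step belongs to those counted and lies within that span. For a further step that belongs to this class, its barrier in the gas phase plus 1.1 kcal/mol stands for the one in the conductor-like model of toluene, in most cases within 0.5 kcal/mol, the span's greatest distance from the median; the margin takes up the spread of the shift: how near a continuum model comes to a real solvent is another matter. With this step's own numbers the rule reads 4.9 kcal/mol plus 1.1 kcal/mol, or 6.0 kcal/mol, while the conductor-like model of toluene gives 6.4 kcal/mol, and that leaves 0.4 kcal/mol, inside the margin; had nothing been added, 1.5 kcal/mol would lie between the two.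

How often such an estimate holds was counted on some computed cases of the class; for further cases it may hold less often.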